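`CCC[C-:4]([C:8](C)=[CH2:1])[N+:2](C)=[CH2:3]>>CCC[C:4]1=[C:8](C)[CH2:1][CH2:3][N:2]1C`

`C[C:8](=[CH2:1])[C-:4](c1ccc([N+](=O)[O-])cc1)[N+:2](C)=[CH2:3]>>C[C:8]1=[C:4](c2ccc([N+](=O)[O-])cc2)[N:2](C)[CH2:3][CH2:1]1`

Taken from left to right as drawn, each of the two reactions is a 1,5-electrocyclisation of a C-vinyl azomethine ylide.

Single change between the two structures: the group on C4 is a propyl group in the propyl member and a 4-nitrophenyl group in the 4-nitrophenyl member. Left-hand side, both members: an open chain with formal charges, negative on C4 and positive on N2. C4 is bonded to N2 and to C8. N2 carries a methyl group and a double bond to the methylene end C3. C8 carries a methyl group and a double bond to the methylene end C1. Right-hand side, both members: a neutral five-membered ring holding one nitrogen. The ring atoms in sequence are N2, C3, C1, C8, C4. New on the right: C3-C1 forms, and that bond closes the ring. Gone from the left are the two double bonds at the methylene ends: N2-C3 drops to a single bond, and C8-C1 drops to a single bond. C4-C8 rises to a double bond. Both formal charges are gone as well. Where the changed group sits: directly on C4 on both sides, so on an atom whose bonds change. On the left, C4 is the negatively charged carbon. On the right, C4 is a ring atom, double-bonded to C8. The new bond C3-C1 does not touch C4; N2 and C8 stand between.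

Lower means further towards the negative; at 1.0 kcal/mol or less apart, two reaction energies are too close to call; for both members the reaction energy is taken between the reactant and the product, each at its lowest located minimum, right-hand side less left-hand side; what is compared throughout is the electronic reaction energy at B3LYP-D3(BJ)/def2-SVP; structures are not part of the comparison: reactants and products are the gas-phase ones in both media.

In the gas phase the propyl member shows a reaction energy of -45.6 kcal/mol, the 4-nitrophenyl member one of -41.4 kcal/mol: a difference of 4.2 kcal/mol, and the propyl member lies lower.

The propyl member's reaction energy in a conductor-like polarizable continuum model of toluene amounts to -45.1 kcal/mol, the 4-nitrophenyl member's to -39.8 kcal/mol: a difference of 5.3 kcal/mol, and the propyl member lies lower.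

The difference, the 4-nitrophenyl member's reaction energy less the propyl member's, is itself a reaction energy: that of a formal exchange, the 4-nitrophenyl member's reaction run forwards and the propyl member's run backwards.

Between the gas phase and the conductor-like model of toluene the shifts in reaction energy are +0.5 kcal/mol for the propyl member, +1.6 kcal/mol for the 4-nitrophenyl member; with its sign, the difference is +4.2 kcal/mol before and +5.3 kcal/mol after the change, 1.1 kcal/mol apart.

For 154 counted pairs from 112 reactions of the class, a reaction energy shifts by 0.8 kcal/mol in the median, a difference by 0.4 kcal/mol (sizes only); eight in ten differences change by 0.7 kcal/mol at most; a lower member is named in the gas phase in 132 pairs; in the conductor-like model of toluene that member stays lower in 125, gives way in none, and the call is too close in 7; this pair was itself counted for the class.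

If a pair is a new one of this class, the difference in the conductor-like model of toluene can be put equal to the one in the gas phase, a rule that is off by 0.7 kcal/mol or less eight times out of ten; of the 132 ranked pairs the ranking survives in 125; single reaction energies are shifted at least twice as much, 0.8 kcal/mol against 0.4 kcal/mol in the median; the counts compare one setting with the other and give no verdict on the continuum model.

This pair: a change of 1.1 kcal/mol in the difference, outside the 0.7 kcal/mol that covers eight pairs in ten; the propyl member stays the lower member, in the gas phase and in the conductor-like model of toluene.

How often such an estimate holds was counted on some computed cases of the class; for further cases it may hold less often.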